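`[CH:4]#[N+:2][CH2-:7].C[C:6](C)=[CH:5]C=O>>C[C:6]1(C)[CH:4]=[N:2][CH2:7][C@@H:5]1C=O`

`[CH:4]#[N+:2][CH2-:7].COC(=O)[CH:5]=[C:6](C)C>>COC(=O)[C@@H:5]1[CH2:7][N:2]=[CH:4][C:6]1(C)C`

Each of the two reactions drawn here, read from left to right, is a 1,3-dipolar cycloaddition of a nitrile ylide to an alkene.

The nitrile ylide is the same molecule in both the formyl member and the methoxycarbonyl member: a chain of three heavy atoms, C4, N2 and C7. C4 carries one hydrogen and is triply bonded to N2, which bears the formal positive charge; C7 is a methylene end with the formal negative charge. Each alkene has a common core: C6 carries two methyl groups and is doubly bonded to C5, which carries one hydrogen. Two bonds form in each reaction: C4-C6 joins the hydrogen-bearing end of the ylide to the carbon with the two methyl groups, and C7-C5 joins the methylene end to the other alkene carbon. C6-C5 drops to a single bond, and no bond breaks. The one group that is changed is the remaining substituent on C5: a formyl group in the formyl member, a methoxycarbonyl group in the methoxycarbonyl member. It sits directly on a reacting atom, the alkene carbon that receives C7. Each product is a five-membered ring of C4, N2, C7, C5 and C6, with a carbon-nitrogen double bond between C4 and N2, both methyl groups on C6, and the changed group on C5 outside the ring.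

The energies at both levels rest on the geometries optimised at B3LYP-D3(BJ)/def2-SVP; a barrier means, for both members, the height above the separated molecules; which barrier is the lower is said only for gaps over 1.0 kcal/mol; the kind of energy and the medium stay the same throughout: electronic energy, in the gas phase.

The barriers at M06-2X/def2-TZVP are 2.9 kcal/mol for the formyl member and 5.2 kcal/mol for the methoxycarbonyl member; between the two lies a gap of 2.3 kcal/mol, the formyl member being the lower.

The formyl member's barrier stands at 3.2 kcal/mol and the methoxycarbonyl member's at 5.1 kcal/mol at ωB97M-V/def2-TZVP: the two lie 1.9 kcal/mol apart, and the formyl member has the lower barrier.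

With the change of level the formyl member's barrier moves by +0.3 kcal/mol and the methoxycarbonyl member's by -0.1 kcal/mol; the gap between the two, counted as the methoxycarbonyl member's barrier less the formyl member's, changes from +2.3 kcal/mol to +1.9 kcal/mol, by 0.4 kcal/mol.

Among 72 counted pairs that 93 reactions of the class form, the sizes of the moves have these medians: 0.3 kcal/mol for a barrier, 0.2 kcal/mol for a gap; for eight of ten gaps the move is 0.4 kcal/mol or less; 62 of the pairs have a gap that is called at M06-2X/def2-TZVP: at ωB97M-V/def2-TZVP the order is kept in 59 of these, turned round in none and too close to call in 3; this pair is among those counted.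

When a further pair of the class is taken up, the estimate of the gap at ωB97M-V/def2-TZVP is the gap at M06-2X/def2-TZVP, to within 0.4 kcal/mol in eight cases of ten; against a gap's 0.2 kcal/mol, a barrier's own median move is 0.3 kcal/mol: more, but not twice as much; the 0.4 kcal/mol comes from the spread of the gaps' moves and says nothing of the error of either level.

With 0.4 kcal/mol, the move of this pair's gap lies within the allowance of 0.4 kcal/mol; and the order stands: the lower barrier is the formyl member's at M06-2X/def2-TZVP and at ωB97M-V/def2-TZVP.

How often such an estimate holds was counted on some computed cases of the class; for further cases it may hold less often.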